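Question: for the step `COC(OC)/[CH:9]=[CH:3]/[C:5](C)=[N+:1]=[N-:7]>>COC(OC)[C@@H:9]1[CH:3]=[C:5](C)[N:1]=[N:7]1`, how high is the barrier at each of several levels of theory, and by how much does each level differ from the level of the geometry?

One new bond has to be made: C9-N7 forms and closes a five-membered ring. No bond is drawn as broken outright. The drawn bonds around the ring shift instead: C9-C3 drops to a single bond, C3-C5 rises to a double bond, and C5-N1 drops to a single bond. C9 carries the dimethoxymethyl group throughout, and C5 carries the methyl group. The step drawn here, read from left to right, is a 1,5-electrocyclisation of a vinyldiazo compound to a 3H-pyrazole.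

The saddle point and the minima on both sides were optimised at B3LYP-D3(BJ)/def2-SVP in the gas phase. Every other level here is a single-point energy on these optimised structures. How high is the saddle point at each level, and what is the energy of the product against the reactant? Unless something else is named, an energy here is an electronic energy at B3LYP-D3(BJ)/def2-SVP in the gas phase and a barrier is counted from the reactant at its lowest located minimum. At the level of the optimisation, the step has a barrier of 23.5 kcal/mol in electronic energy above the reactant at its lowest located minimum at B3LYP-D3(BJ)/def2-SVP in the gas phase.

The first single point keeps the basis set and leaves out the dispersion term. It yields a barrier of 24.6 kcal/mol in electronic energy above the reactant at its lowest located minimum at B3LYP/def2-SVP//B3LYP-D3(BJ)/def2-SVP in the gas phase. The second restores that term and uses another basis set, and next comes a barrier of 21.8 kcal/mol in electronic energy above the reactant at its lowest located minimum at B3LYP-D3(BJ)/6-31G(d)//B3LYP-D3(BJ)/def2-SVP in the gas phase. Two further levels use another functional and another basis set. The first of these returns a barrier of 23.9 kcal/mol in electronic energy above the reactant at its lowest located minimum at ωB97M-V/def2-TZVP//B3LYP-D3(BJ)/def2-SVP in the gas phase. The second returns a barrier of 25.7 kcal/mol in electronic energy above the reactant at its lowest located minimum at ωB97X-D/def2-TZVP//B3LYP-D3(BJ)/def2-SVP in the gas phase.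

Now the reaction energies, in the same order of levels. First comes a reaction energy of -8.7 kcal/mol in electronic energy between the reactant and the product, each at its lowest located minimum at B3LYP-D3(BJ)/def2-SVP in the gas phase. Next comes a reaction energy of -8.1 kcal/mol in electronic energy between the reactant and the product, each at its lowest located minimum at B3LYP/def2-SVP//B3LYP-D3(BJ)/def2-SVP in the gas phase. Then comes a reaction energy of -11.4 kcal/mol in electronic energy between the reactant and the product, each at its lowest located minimum at B3LYP-D3(BJ)/6-31G(d)//B3LYP-D3(BJ)/def2-SVP in the gas phase. The two remaining levels give a reaction energy of -16.1 kcal/mol in electronic energy between the reactant and the product, each at its lowest located minimum at ωB97M-V/def2-TZVP//B3LYP-D3(BJ)/def2-SVP in the gas phase, and a reaction energy of -13.4 kcal/mol in electronic energy between the reactant and the product, each at its lowest located minimum at ωB97X-D/def2-TZVP//B3LYP-D3(BJ)/def2-SVP in the gas phase.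

How large is each shift against the level of the optimisation? The dispersion term comes first. At B3LYP-D3(BJ)/def2-SVP, in electronic energy, the D3(BJ) dispersion term lowers the barrier, counted from the reactant at its lowest located minimum, by 1.1 kcal/mol. For the change of basis set, from B3LYP-D3(BJ)/def2-SVP to B3LYP-D3(BJ)/6-31G(d)//B3LYP-D3(BJ)/def2-SVP the barrier, counted from the reactant at its lowest located minimum, falls by 1.7 kcal/mol; both barriers are in electronic energy in the gas phase. For the first of the two further levels, from B3LYP-D3(BJ)/def2-SVP to ωB97M-V/def2-TZVP//B3LYP-D3(BJ)/def2-SVP the barrier, counted from the reactant at its lowest located minimum, moves by 0.4 kcal/mol: the two values count as about the same; both barriers are in electronic energy in the gas phase. For the second, from B3LYP-D3(BJ)/def2-SVP to ωB97X-D/def2-TZVP//B3LYP-D3(BJ)/def2-SVP the barrier, counted from the reactant at its lowest located minimum, rises by 2.2 kcal/mol; both barriers are in electronic energy in the gas phase.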